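Start with what sits where in the drawing: `O=C(C(F)(F)F)/[CH:9]=[S+:6]/[O-:4].COC(=O)OC[C:7]#[CH:1]>>COC(=O)OC[C:7]1=[CH:1][C@H:9](C(=O)C(F)(F)F)[S:6][O:4]1`. In the left-hand molecule C9 carries one hydrogen and a carbonyl group, and that carbonyl carbon bears a trifluoromethyl group. C9 is double-bonded to S6, which has a formal plus charge, and S6 is bonded to O4, which has a formal minus charge. In the other molecule C1 is the bare alkyne end with its hydrogen, while C7 carries a methylene group; through an oxygen that methylene is joined to the methyl carbonate group.

C1-C7 is drawn as a triple bond on the left of the arrow and as a double bond on the right. Two bonds form, C9-C1 and O4-C7. C9-S6 drops to a single bond. S6 and O4 stay bonded to each other and both formal charges are gone on the right, so the product as drawn has a ring of five atoms: C9, C1, C7, O4 and S6. In that ring S6 has just two neighbours, C9 and O4, and O4 sits between S6 and C7. The methylene arm stays on C7. C9 becomes a stereocentre, with its hydrogen and its carbonyl group still in place.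

As drawn, from left to right, this step is a 1,3-dipolar cycloaddition of a sulfine (a thiocarbonyl oxide) to an alkyne. This sulfine has two forms, and this step starts from the one with the larger group on carbon across from the oxygen; its barrier and reaction energy count from that form alone.

Two conventions for everything below. The setting, unless another is named: electronic energy, B3LYP-D3(BJ)/def2-SVP, the gas phase, with a barrier measured from the complex of the two partners. Charges are IAO charges and bond orders are Wiberg bond orders in the IAO basis.

On the path, the atoms to look at are C9 with C1 and O4 with C7. At 4% of the stretch of the path in which the bonds change, the electronic energy at B3LYP-D3(BJ)/def2-SVP in the gas phase is 11.7 kcal/mol above the complex of the two partners, with C9-C1 at 2.60 Å (bond order 0.07), O4-C7 at 2.53 Å (0.06).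

Where does the transition state lie? The transition state is reached at 39% of the stretch of the path in which the bonds change. What do C9-C1 and O4-C7 look like there? At 39% of the stretch of the path in which the bonds change, the electronic energy at B3LYP-D3(BJ)/def2-SVP in the gas phase is 20.1 kcal/mol above the complex of the two partners, with C9-C1 at 2.16 Å (bond order 0.37), O4-C7 at 2.17 Å (0.29). And how do the bond orders place it, early or late? Early or late is judged here by the bond orders: on average the two forming bonds have come 32% of their way at the transition state (early under 40%, late over 60%), which makes it early; the place on the way, in per cent of the stretch, is a second measure.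

How high is it? The climb comes out as a barrier of 20.1 kcal/mol in electronic energy above the complex of the two partners at B3LYP-D3(BJ)/def2-SVP in the gas phase. Beside it stands a barrier of 27.5 kcal/mol in electronic energy above the complex of the two partners at ωB97M-V/def2-TZVP//B3LYP-D3(BJ)/def2-SVP in the gas phase. The path has a single stage.

Then C9-C1 and O4-C7 once more, this time beyond the barrier. At 97% of the stretch of the path in which the bonds change, the electronic energy at B3LYP-D3(BJ)/def2-SVP in the gas phase is 32.9 kcal/mol below the complex of the two partners, with C9-C1 at 1.58 Å (bond order 0.96), O4-C7 at 1.45 Å (0.98). The point at 97% of that stretch is not the path's end: its energy stands 20.7 kcal/mol above the minimum at the product end of the path. The calculation gives a reaction energy that comes to -53.6 kcal/mol in electronic energy between the minima at the two ends of the path at B3LYP-D3(BJ)/def2-SVP in the gas phase. A basis as small as def2-SVP describes oxidised sulfur poorly. B3LYP-D3(BJ)/def2-SVP puts this step's reaction energy too low: on the same geometries ωB97M-V/def2-TZVP gives -46.6 kcal/mol.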